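Look at what sits on the reacting atoms in `[CH:7]#[N+:1][O-:9].COC(=O)[C:6]#[C:8]C(C)(C)C>>COC(=O)[c:6]1[cH:7][n:1][o:9][c:8]1C(C)(C)C`: C7 of the nitrile oxide carries one hydrogen and nothing else, the methyl ester group sits on C6 of the alkyne, and the tert-butyl group sits on C8. Neither alkyne carbon bears a hydrogen. The nitrile oxide is a chain of three atoms, C7, N1 and O9, drawn with a plus charge on N1 and a minus charge on O9. The alkyne brings two atoms, C6 and C8, joined by a triple bond.

Now pair up the ends. C7 goes to C6, the carbon with the ester group, and O9 goes to C8, the carbon with the tert-butyl group. In the drawn product the tert-butyl group therefore stands on the ring carbon next to oxygen, and the ester group stands on the ring carbon next to C7, which still has its hydrogen. So C7-C6 forms and O9-C8 forms in the same step, and the product `COC(=O)[c:6]1[cH:7][n:1][o:9][c:8]1C(C)(C)C` is an isoxazole, a five-membered ring running O9, N1, C7, C6, C8 and back to O9. At the saddle point the reacting atoms form a ring of five atoms.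

Now the old bonds. C7-N1 and C6-C8 are triple in the reactants and double in a Kekulé drawing of the ring. N1-O9 is a single line on both sides of the arrow. The formal charges on N1 and O9 are gone in the product, which is drawn neutral at every atom. Nothing leaves: every atom of the two reactants ends up in the ring or its two groups, and the ester and tert-butyl groups come through untouched.

Each number in a solvent rests on single points at the gas-phase geometries, in electronic energy at B3LYP-D3(BJ)/def2-SVP, and is set against the gas phase; the barrier is counted from the complex of the two partners; up to 0.5 kcal/mol counts as about the same. The calculation gives a barrier of 17.8 kcal/mol in the gas phase. The conductor-like model raises the barrier by 0.4 kcal/mol in acetonitrile and raises it by 0.2 kcal/mol in toluene: both count as about the same as in the gas phase. SMD lowers the barrier by 0.1 kcal/mol in acetonitrile and raises it by 0.2 kcal/mol in toluene: both count as about the same as in the gas phase. The conductor-like model and SMD lie within 0.5 kcal/mol of each other in the barrier, for each solvent. Charges are IAO charges. The labelled atoms are C7, N1 and O9 of the nitrile oxide and C6 and C8 of the alkyne: C7-C6 and O9-C8 form at them, and C7-N1, N1-O9 and C6-C8 go down in bond order. The labelled atoms bear 0.15 e less charge, whatever its sign, at the transition state than at the reactant end of the path. Of every 100 steps computed alike whose labelled atoms bear over 0.10 e less charge, signs aside, at the transition state, acetonitrile in the conductor-like model lowers the barrier in 31, leaves it about the same in 35 and raises it in 34: this step is one of the 35 with about the same barrier; in SMD acetonitrile leaves this step's barrier about the same.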